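Two bonds have to be made and two broken in `C[S:8](C)=O.Fc1c(F)c(F)c([C:3](=[O:7])[O:5][OH:2])c(F)c1F>>C[S:8](C)(=O)=[O:2].Fc1c(F)c(F)c([C:3]([OH:7])=[O:5])c(F)c1F`: S8-O2 and H2-O7 form, while O2-H2 and O2-O5 break. One molecule on the left is the sulfoxide `C[S:8](C)=O`, dimethyl sulfoxide, in which S8 carries two methyl groups and one oxygen atom, drawn with a double bond. The other is the peracid `O=C(OO)c1c(F)c(F)c(F)c(F)c1F`. Its ring is a benzene ring, and fluorine occupies each of the five positions that the acid group leaves free. As drawn, from left to right, this step is an oxidation of a sulfoxide to a sulfone by a peracid.

In the peracid, the chain of reacting atoms runs from the ring to C3, on to O5, then to O2, and ends at H2. C3 is bonded to a ring carbon; it carries O7 through a double bond and O5 through a single bond. The two ring carbons on either side of the one bearing C3 each carry a fluorine atom. O5 and O2 make up the peroxide link, and O2 is the terminal oxygen of the chain, bearing H2 as its hydrogen.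

Now O2 can be traced across the step. O2-O5 breaks, S8-O2 forms, and sulfur gains a second oxygen atom. The sulfone `C[S:8](C)(=O)=[O:2]`, dimethyl sulfone, is the result: S8 carries the same two methyl groups and two oxygen atoms, each drawn with a double bond. Then H2 can be traced. O2-H2 breaks and H2-O7 forms, so the hydrogen ends on the oxygen that began as the carbonyl oxygen, and O2 arrives on sulfur bearing no hydrogen.

At the acid carbon, the two oxygens exchange their roles: C3-O7 drops to a single bond, and O5-C3 rises to a double bond. O7 is thus the hydroxyl oxygen of the acid `[O:5]=[C:3]([OH:7])c1c(F)c(F)c(F)c(F)c1F`, and O5, once part of the peroxide link, is its carbonyl oxygen. The ring and its five fluorine atoms stand unchanged on both sides of the drawn reaction, as do the methyl groups. At the reacting atoms, then, S8 bears two methyl groups, and C3 bears the fluorinated ring.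

Energies are electronic, at B3LYP-D3(BJ)/def2-SVP in the gas phase, counted from the complex of the two partners; how far a bond has come means the share made of its change in Wiberg bond order between the path's two ends. 10.5 kcal/mol up to the saddle point, -68.6 kcal/mol from end to end of the path. The saddle point in numbers: S8-O2 2.14 Å (bond order 0.32), H2-O7 1.75 Å (bond order 0.11), O2-H2 1.00 Å (bond order 0.75) and O2-O5 1.78 Å (bond order 0.53). 22%: so far, on the mean, the four forming and breaking bonds have come at the saddle point; over 47 steps of the class, computed alike, the median is 24%, and the middle eight tenths run from 21% to 26%: this step lies at the lower edge of that span, within a point of its end. Of these steps the half with a reaction energy of -64.1 kcal/mol or under has its saddle points at a median of 23%, the other half at 25%: 2 points apart, the more downhill half the less far along, but step by step the tie is weak (a correlation of +0.46 between reaction energy and progress; under +0.50): in this class the two halves do not part clearly; this step is of the more downhill half. Its class beside two others computed alike, in the order of their median reaction energies; each gives that median and the median of how far the bonds have come at the saddle points: this step's class, 47 steps: -64.1 kcal/mol, 24%; a [2,3]-sigmatropic rearrangement of an allylic sulfoxide or selenoxide (the Mislow-Evans type), 97 steps: -10.3 kcal/mol, 45%; a [2+2] cycloreversion of a cyclobutanone to a ketene and an alkene, 35 steps: +22.7 kcal/mol, 52%. Within 3 points of the median of this step's class: there lie eight of ten or more of its steps, and so much a next step of the class has to allow for. Oxidised sulfur needs a larger basis than def2-SVP. B3LYP-D3(BJ)/def2-SVP puts this step's reaction energy too high: on the same geometries ωB97M-V/def2-TZVP gives -83.2 kcal/mol. At ωB97M-V/def2-TZVP the median reaction energy for this step's class would be about -78 kcal/mol in place of -64.1 kcal/mol. At ωB97M-V/def2-TZVP the median reaction energy for the [2,3]-sigmatropic rearrangement of an allylic sulfoxide or selenoxide would be about -1 kcal/mol in place of -10.3 kcal/mol. By experiment, the equilibrium between an allylic sulfoxide and its sulfenate usually lies on the side of the sulfoxide.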